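Start with the groups on the reacting atoms in `COC(=O)[CH:4]=[N+:2]=[N-:7].CS(=O)(=O)[C:9]#[N:8]>>COC(=O)[C@H:4]1[N:2]=[N:7][N:8]=[C:9]1S(C)(=O)=O`. On the left, C4 of `COC(=O)[CH:4]=[N+:2]=[N-:7]` carries one hydrogen and a methyl ester group, whose carbonyl carbon is bonded straight to C4. The same C4 is the carbon end of a chain of three atoms, C4, N2 and N7, with a formal plus charge on N2 and a formal minus charge on N7. In `CS(=O)(=O)[C:9]#[N:8]`, C9 carries a methylsulfonyl group through its sulfur, and C9 is triple-bonded to N8 at the end of the molecule. As drawn, from left to right, this step is a 1,3-dipolar cycloaddition of a diazo compound to a nitrile.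

The two ends of the chain meet the two atoms of the triple bond: C4 bonds to C9, and N7 bonds to N8. C4-C9 and N7-N8 are the two bonds that form. No atom leaves either molecule. C4-N2 drops to a single bond. C9-N8, a triple bond on the left, is drawn as a double bond on the right. N2-N7 is drawn as a double bond on both sides, and the formal charges on N2 and N7 are gone on the right. At the saddle point of this step, C4, N2, N7, N8 and C9 form a ring of five atoms, and the ester's carbonyl group is s-cis to the reacting C4-N2 double bond. The product `COC(=O)[C@H:4]1[N:2]=[N:7][N:8]=[C:9]1S(C)(=O)=O` is a five-membered ring of two carbons and three nitrogens. There, C4 bears its hydrogen and its ester group and is drawn as a stereocentre, C9 bears the methylsulfonyl group, and the three nitrogens bear no substituent.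

The geometries come from B3LYP-D3(BJ)/def2-SVP; the barriers, electronic energies in the gas phase, count from the separated molecules. Between B3LYP-D3(BJ)/def2-SVP and B3LYP-D3(BJ)/def2-TZVP this step's barrier moves by +7.0 kcal/mol: from 3.6 kcal/mol to 10.6 kcal/mol. The 44 steps of its class computed alike show +3.0 kcal/mol in the median for that change, eight of ten between +2.3 kcal/mol and +5.6 kcal/mol: this step lies over the upper end of that span. Add the class's median to a barrier at B3LYP-D3(BJ)/def2-SVP: in eight of ten or more of these steps the sum lay within 2.6 kcal/mol of the barrier at B3LYP-D3(BJ)/def2-TZVP; on a next step of the class allow for as much. For this step the sum is 6.6 kcal/mol and the barrier at B3LYP-D3(BJ)/def2-TZVP 10.6 kcal/mol: 4.0 kcal/mol apart, outside the allowance; without the median added the miss is 7.0 kcal/mol; this step is itself among the 44 steps counted.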